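Take the groups on the reacting atoms in `CN(C)[C:6]([O:7][C@H:3](Cl)[CH:9]=[CH2:2])=[CH2:8]>>CN(C)[C:6](=[O:7])[CH2:8][CH2:2]/[CH:9]=[CH:3]\Cl`. What do you see at C6? A dimethylamino group, the oxygen O7 and a double bond to the methylene end C8. And at C3? A chlorine, a hydrogen, the same O7 and the carbon C9, whose double bond runs to a second methylene end, C2. The reactant is an ether in which O7 links C6 to C3, and C3 is a stereocentre as drawn. As drawn, from left to right, this step is a Claisen-type [3,3]-sigmatropic rearrangement of an allyl vinyl or allyl aryl ether, sulfide or amine. Which bonds change? C8-C2 forms and joins the two methylene ends, while O7-C3 breaks. C6-O7 rises to a double bond, and so does C3-C9. C8-C6 drops to a single bond, and so does C9-C2. What is new in the product? It is an open-chain amide: C6 now bears a carbonyl oxygen, C8 and C2 form a new two-carbon link, and C3 is an alkene carbon bearing chlorine. At the saddle point, the reacting atoms form a ring of six atoms, in a boat shape. B3LYP-D3(BJ)/def2-SVP, gas phase, for energies, geometries and harmonic frequencies alike; in this class one molecule passes through the saddle point, and both barriers count from the reactant at its lowest located minimum. A barrier with zero-point energy is the electronic barrier plus the change in the energy that vibrations retain at absolute zero. For this step the calculation gives 25.7 kcal/mol in electronic energy and 24.5 kcal/mol with zero-point energy: its correction is -1.2 kcal/mol. -1.4 kcal/mol is the median correction over 2,211 of the class's steps, and -1.8 kcal/mol to -0.9 kcal/mol holds four in five of them; the step told here lies inside that range. With 1.4 kcal/mol taken off, the electronic barrier met the barrier with zero-point energy within 0.5 kcal/mol in at least four of five counted steps; the same serves for a further step of the class. What the median correction gives here, 24.3 kcal/mol, misses the computed 24.5 kcal/mol by 0.2 kcal/mol: inside the margin.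

How often such an estimate holds was counted on some computed cases of the class; for further cases it may hold less often.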